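The bonds to be made and broken are read from the labels of the reaction as drawn: `FC(F)(F)[C:4]([CH:1]=[CH2:8])=[CH2:6].N#C[C:7]#[C:5]C#N>>N#C[C:7]1=[C:5](C#N)[CH2:6][C:4](C(F)(F)F)=[CH:1][CH2:8]1`. As drawn, from left to right, this step is a Diels-Alder reaction with an alkyne as the dienophile.

The diene is `[CH2:8]=[CH:1][C:4](=[CH2:6])C(F)(F)F`, a chain of four carbons in the sequence C6, C4, C1, C8. It has double bonds at C4-C6 and C8-C1, joined through the single bond C1-C4. C6 and C8 are its two methylene ends. These ends differ in their neighbours: C6 is bonded to C4, which bears the trifluoromethyl group, and C8 is bonded to C1, which bears one hydrogen. The dienophile is `N#C[C:7]#[C:5]C#N`, dicyanoacetylene, with the triple bond C7-C5; each of these two carbons bears a cyano group and neither bears a hydrogen.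

Two bonds have to form, C8-C7 and C6-C5, each joining a methylene end of the diene to one carbon of the triple bond. No bond between labelled atoms is lost. The other four keep their atoms and change in order alone: C8-C1 drops to a single bond, C4-C6 drops to a single bond, C1-C4 rises to a double bond, and C7-C5 drops from a triple to a double bond.

The two molecules become one, `N#C[C:7]1=[C:5](C#N)[CH2:6][C:4](C(F)(F)F)=[CH:1][CH2:8]1`, and what is new in it is a ring of six carbon atoms. C6 and C8 now stand in that ring as methylene groups, C7 and C5 each keep a cyano group on a ring double bond, and C4 and C1 keep the trifluoromethyl group and the hydrogen on the other ring double bond.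

Counted from the separated molecules: electronic energies, gas phase, geometries from B3LYP-D3(BJ)/def2-SVP throughout. +4.2 kcal/mol: by so much this step's barrier moves from B3LYP-D3(BJ)/def2-SVP, 12.1 kcal/mol, to ωB97M-V/def2-TZVP, 16.3 kcal/mol. For that change the class's median is +5.5 kcal/mol over 78 steps computed alike; eight of ten lie between +3.9 kcal/mol and +7.8 kcal/mol; this step lies inside that span. A next step of this class computed alike: its barrier at B3LYP-D3(BJ)/def2-SVP plus the class's median, give or take 2.3 kcal/mol, is what to expect at ωB97M-V/def2-TZVP: it held in eight of ten or more of these steps. For this step the sum is 17.6 kcal/mol and the barrier at ωB97M-V/def2-TZVP 16.3 kcal/mol: 1.3 kcal/mol apart, within the allowance; with nothing added the two barriers lie 4.2 kcal/mol apart; this step is one of the 78 steps counted.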